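The question is which bonds are new, and which change, when two molecules become one in `CO[C:4](OC)=[C:9]=O.C[C:5]#[CH:6]>>CO[C:4]1(OC)[C:9](=O)[C:5](C)=[CH:6]1`. C4 of the ketene `CO[C:4](OC)=[C:9]=O` carries two methoxy groups and is double-bonded to C9, the central ketene carbon, which also bears the ketene oxygen. In the alkyne `C[C:5]#[CH:6]`, C5 carries a methyl group and C6 a hydrogen, and a triple bond joins the two. As drawn, from left to right, this step is a [2+2] cycloaddition of a ketene with an alkyne to a cyclobutenone. The product `CO[C:4]1(OC)[C:9](=O)[C:5](C)=[CH:6]1` is one molecule with a four-membered ring of C4, C9, C5 and C6. Two bonds form, and each joins the ketene to the alkyne: C4-C6 links the carbon with the methoxy groups to the alkyne carbon with the hydrogen, and C9-C5 links the central ketene carbon to the alkyne carbon with the methyl group. C4-C9 drops to a single bond, and C5-C6, a triple bond in the alkyne, is a double bond in the product. No drawn bond breaks. C4, a double-bonded carbon in the ketene, has four single bonds in the product. The methyl group on C5 and the ketene oxygen on C9 end on adjacent ring atoms, and the two methoxy groups on C4 end next to C6. Each reaction energy is the difference between the separate, relaxed molecules of the two sides: what the product side has, less what the reactant side has; in this class two molecules become one; geometries, harmonic frequencies and energies are all computed at B3LYP-D3(BJ)/def2-SVP in the gas phase; each species counts as an ideal gas at 1 atm, 298.15 K. For this step the calculation gives a reaction energy of -59.7 kcal/mol in electronic energy and of -44.1 kcal/mol in free energy: its correction is +15.6 kcal/mol. The entropy term alone comes to +12.6 kcal/mol: the product is one molecule where two moved and turned freely, and that motion is now vibration; the rest of the correction, +3.0 kcal/mol, is zero-point energy and thermal enthalpy. Taking every class together, over 22,021 computed steps in which two molecules become one, none larger than 28 non-hydrogen atoms, the median correction is +18.1 kcal/mol, four in five from +16.1 kcal/mol to +19.7 kcal/mol; where no class is known, add 18.1 kcal/mol to the electronic reaction energy and keep a margin of 2.0 kcal/mol. That count is mostly of cycloadditions, though, and a whole class of any kind can lie outside its margin, often at about 15 kcal/mol. Among 76 counted steps of this class the median correction is +15.9 kcal/mol; +15.0 kcal/mol to +17.3 kcal/mol holds four in five; the step told here stands inside that range. On a further step of the class the estimate of the reaction energy in free energy is its electronic reaction energy plus 15.9 kcal/mol, give or take 1.4 kcal/mol, as far as that range reaches from the median; the margins told here describe the correction's spread, not the reaction energy's accuracy. On this step the coarser rule gives -41.6 kcal/mol against -44.1 kcal/mol computed: 2.5 kcal/mol apart, outside the coarser rule's margin of 2.0 kcal/mol. Worked with the class's median, -59.7 kcal/mol plus 15.9 kcal/mol comes to -43.8 kcal/mol, 0.3 kcal/mol from the computed -44.1 kcal/mol, inside the class's margin of 1.4 kcal/mol; the nearer estimate is the class's.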